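Look first at what sits on the reacting atoms. The diene partner is `N#C[c:8]1[cH:9][cH:2]o[cH:3]1`, a five-membered ring with one oxygen, and the cyano group stands on C8, next to C3. The other partner is `[O:7]=[CH:5]C1CC1`, an aldehyde whose carbon C5 carries a cyclopropyl ring. Which bonds must change? C3-C5 forms and C2-O7 forms. In the same step C5-O7 drops to a single bond and C8-C9 rises to a double bond. The product `N#CC1=C[C@H]2O[C@@H]1[C@H](C1CC1)O2` keeps the old ring oxygen as a bridge. At the transition state the reacting atoms form a ring of six atoms, in the exo shape.

How high would you put the climb from the structures alone? The forecaster reasoned that the oxygen ring must give up its cyclic stabilisation. It thought that the cyano group would draw electron density out of the diene, which should make a poor orbital match with a carbonyl partner. The forecaster judged a carbonyl to be a sluggish partner and expected no help from the cyclopropyl group. For the reaction energy the forecaster argued that the gain from two new single bonds would be largely eaten up by the lost stabilisation and the bridged skeleton. It expected the surviving alkene next to the cyano group to help slightly, so the step should release a small amount of energy.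

Now a convention, said once: what follows is electronic energy at ωB97M-V/def2-TZVP on geometries from B3LYP-D3(BJ)/def2-SVP in the gas phase wherever nothing else is named, with each barrier counted from the separated molecules. For this saddle point the calculation finds a barrier of 29.4 kcal/mol in electronic energy above the separated molecules at ωB97M-V/def2-TZVP//B3LYP-D3(BJ)/def2-SVP in the gas phase. On the height of the climb, the blind forecast of 32.0 kcal/mol for the barrier in electronic energy above the separated molecules at ωB97M-V/def2-TZVP//B3LYP-D3(BJ)/def2-SVP in the gas phase lies 2.6 kcal/mol over the calculated value. Across the whole step you get a 4.6 kcal/mol reaction energy in electronic energy between the separate, relaxed molecules of the two sides at ωB97M-V/def2-TZVP//B3LYP-D3(BJ)/def2-SVP in the gas phase. The blind forecast of -4.0 kcal/mol for the reaction energy in electronic energy between the separate, relaxed molecules of the two sides at ωB97M-V/def2-TZVP//B3LYP-D3(BJ)/def2-SVP in the gas phase lies 8.6 kcal/mol under the calculated value.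

From where else can you count? The two partners form a complex, and from there the same saddle point stands at a barrier of 33.7 kcal/mol in electronic energy above the complex of the two partners at ωB97M-V/def2-TZVP//B3LYP-D3(BJ)/def2-SVP in the gas phase. At the geometry's own level, counted from the complex of the two partners the barrier in electronic energy at B3LYP-D3(BJ)/def2-SVP in the gas phase is 5.6 kcal/mol higher than counted from the separated molecules. One caution: in a basis of this size each partner borrows the other's basis functions once the two are close, which lowers the complex and the transition state by a few kcal/mol against the separated molecules (basis-set superposition).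

What do other levels make of the same geometries? Side by side, the barrier in electronic energy above the separated molecules in the gas phase, always with the saddle point and the minima on both sides as optimised at B3LYP-D3(BJ)/def2-SVP, comes to 28.0 kcal/mol at B3LYP-D3(BJ)/def2-SVP, 25.8 kcal/mol at PBE0-D3(BJ)/def2-TZVP, 30.4 kcal/mol at ωB97X-D/6-311+G(d,p), 29.4 kcal/mol at ωB97X-D/def2-SVP and 29.4 kcal/mol at ωB97M-V/def2-TZVP. As for the shifts, set against B3LYP-D3(BJ)/def2-SVP, PBE0-D3(BJ)/def2-TZVP//B3LYP-D3(BJ)/def2-SVP lowers the barrier, counted from the separated molecules, by 2.2 kcal/mol, both in electronic energy in the gas phase. Next, set against B3LYP-D3(BJ)/def2-SVP, ωB97X-D/6-311+G(d,p)//B3LYP-D3(BJ)/def2-SVP raises the barrier, counted from the separated molecules, by 2.4 kcal/mol, both in electronic energy in the gas phase. And finally, set against B3LYP-D3(BJ)/def2-SVP, ωB97X-D/def2-SVP//B3LYP-D3(BJ)/def2-SVP raises the barrier, counted from the separated molecules, by 1.3 kcal/mol, both in electronic energy in the gas phase.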